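Every bond stays in place across this step. The start and the end carry the same atoms in the same order, joined the same way. Only the shape can change. Here is the molecule. `[H]/[N:3]=[C:4](\N)[N:5]1[CH2:1][CH2:6][CH:8]([CH2:7]NC(=O)c2ccc(Cc3cc4c(cc3C)C(C)(C)CCC4(C)C)o2)[CH2:9][CH2:2]1`

I begin at the ring. N5, C1, C6, C8, C9 and C2 form the piperidine, and the chain C6-C1-N5-C2-C9-C8 is the part that moves. The step is a piperidine ring leaving its chair. Now I look at what hangs on it. The ring nitrogen N5 carries C4, the centre of a guanidine, with N3 doubly bonded to C4 and an amino group beside it. Across the ring, C8 carries C7, a methylene group. From C7 a chain runs through an amide to a furan ring, then through another methylene group to a benzene ring. That benzene ring is fused to a saturated carbon ring and bears a methyl group. All of that far end joins the piperidine only through C7. Behind the energies and coordinates stands OrbMol v2, a neural network potential.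

I have questions. Where does C7 point at the start? In the chair, C7 on C8 is equatorial What shapes bound the step? A chair stands at the start and a boat-like form at the end How far does the ring pucker along the way? The total pucker of the ring moves from 0.57 Å through 0.61 Å in the transition state to 0.73 Å Does N5 keep its geometry? The angle sum at N5 reads 360° in the transition state, against about 345° in the chair and about 360° in the boat-like form Does the guanidine stay still while the ring folds? The group joined through N5-C4 turns as well The twist about N5-C4 (zero when flat) measures about 10° in the transition structure

Now I turn to the energies. The potential imitates ωB97M-V in def2-TZVPD. I keep to one convention throughout. The scale is gas-phase electronic energy, from the first minimum, unless said otherwise. The forward step costs a barrier of 6.1 kcal/mol in electronic energy. The barrier rests on a single initial conformer. I go on with the ledger. The step ends 3.8 kcal/mol above its start in electronic energy I also write down 2.3 kcal/mol in electronic energy for the reverse step. The thermal terms give 5.6 kcal/mol as the free energy of activation at 298 K (low modes after Grimme). The free energy of the step at 298 K comes to 3.3 kcal/mol A last note concerns the path ahead. This is the first leg of a ring inversion; the way on to the other chair was not computed.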